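`c1(c(ccc(c1)Cl)C(=O)N1CC[C@H]([N:5](CC1)Cc1cncn1Cc1ccc(C#N)cc1)c1ccccc1)Cl.[CH3:2][Br:6]`

The bonds at stake are N5-C2 and C2-Br6, in this step as drawn: `c1(c(ccc(c1)Cl)C(=O)N1CC[C@H]([N:5](CC1)Cc1cncn1Cc1ccc(C#N)cc1)c1ccccc1)Cl.[CH3:2][Br:6]>>N#Cc1ccc(Cn2cncc2C[N@@+:5]2([CH3:2])CCN(C(=O)c3ccc(Cl)cc3Cl)CC[C@H]2c2ccccc2)cc1.[Br-:6]`

N5-C2 forms and C2-Br6 breaks. The substrate holds a seven-membered ring with two nitrogens in it. One of those nitrogens is N5, which bears three carbons and no formal charge in the reactant. In the product N5 bears four carbons, C2 among them, and a positive formal charge, and Br6 stands alone as a bromide ion. The cyano group, the two ring chlorines and the phenyl group appear unchanged on both sides.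

The drawing shows a substitution of halide by a tertiary amine.

How high is the barrier of this step? One convention runs through what comes: the zero is the separate molecules, in gas-phase electronic energy, except where stated. Behind energies and geometries stands a neural network potential named OrbMol v2. The step faces a barrier of 17.8 kcal/mol in electronic energy above the separate molecules. One initial conformer stands behind the barrier.

Does that figure survive a change in the kind of energy? The next kind to look at is free energy. In the treatment of low modes after Grimme, each vibration's entropy lies between that of a harmonic oscillator and that of a free rotor, the softer vibration standing closer to the rotor, while zero-point energy and enthalpy stay harmonic. The barrier counted from the separated molecules climbs by 15.0 kcal/mol as free energy (1 atm, 298 K, low modes after Grimme) is used instead of electronic energy. The step then faces a barrier of 32.8 kcal/mol in free energy above the isolated molecules.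

From where is the barrier counted? From the complex of both partners the electronic barrier is 8.3 kcal/mol higher than from the separate molecules. On that second count the step shows a barrier of 26.1 kcal/mol in electronic energy above the two partners' complex. Free energy has its own figure on the same count, a barrier of 28.2 kcal/mol in free energy above the complex of the two partners. The potential approximates ωB97M-V/def2-TZVPD.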